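`CC[C@@H:5]1[C:3](=O)[C:1](OC)=[C:7]1OC`

The drawing puts an ethyl group and one hydrogen on C5, a ketone carbonyl on C3, and a methoxy group on each of C1 and C7: `CC[C@@H:5]1[C:3](=O)[C:1](OC)=[C:7]1OC>>CC/[CH:5]=[C:7](\OC)[C:1](OC)=[C:3]=O`. As drawn, from left to right, this step is an electrocyclic ring opening of a cyclobutenone to a vinylketene.

The molecule on the left is a four-membered carbon ring that holds a ketone and a carbon-carbon double bond. The molecule on the right is an open chain with a ketene at one end, and the two are isomers. C5 is a stereocentre on the left, and the drawing gives its configuration. On the right C5 is an alkene carbon and no longer a stereocentre. One bond breaks and none forms between atoms that were apart: C3-C5 is lost, and the ring opens there. C3-C1 rises to a double bond, and C3 changes from a ketone carbon to the ketene carbon that bears the oxygen. C1 is now the other ketene carbon, and its methoxy group makes it a substituted ketene end. C7-C5 rises to a double bond, and C1-C7 drops to a single bond. Across the new C7-C5 double bond, the drawing places the ethyl group cis to the methoxy group on C7.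

The class is one in which one molecule becomes another; each reaction energy is the difference between the minima at the two ends of the path: what the product side has, less what the reactant side has; a single level serves throughout, B3LYP-D3(BJ)/def2-SVP in the gas phase, for geometries and harmonic frequencies too; 298.15 K, every species an ideal gas at 1 atm. The correction of this step is -2.9 kcal/mol: its reaction energy is 18.3 kcal/mol in electronic energy and 15.4 kcal/mol in free energy. The entropy term alone comes to -2.0 kcal/mol: as many molecules leave as entered, and what changes is mostly vibration; beside the entropy term stands -0.9 kcal/mol of zero-point energy and thermal enthalpy. For the 550 computed steps of whatever class in which one molecule becomes another, the largest with 23 non-hydrogen atoms, the corrections centre on a median of +0.7 kcal/mol, with four in five between -1.8 kcal/mol and +3.6 kcal/mol; where no class is known, add 0.7 kcal/mol to the electronic reaction energy and keep a margin of 2.9 kcal/mol. In this one class 127 steps are counted: median correction -1.6 kcal/mol, four fifths of them between -2.4 kcal/mol and -0.8 kcal/mol; the step told here stands under that range. The class's rule gives a further step's reaction energy in free energy as its electronic reaction energy less 1.6 kcal/mol, give or take 0.8 kcal/mol, that range's farthest reach from its median; it is the correction's spread that the margin measures: how accurate the reaction energy is at this level is another matter. For this step the coarser estimate is 19.0 kcal/mol, the computed value 15.4 kcal/mol: 3.6 kcal/mol away, outside the coarser rule's margin of 2.9 kcal/mol. By the class's rule the estimate is 18.3 kcal/mol less 1.6 kcal/mol, or 16.7 kcal/mol: a gap of 1.3 kcal/mol to the computed 15.4 kcal/mol, outside that rule's margin of 0.8 kcal/mol; on this step the class's rule is the closer of the two.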